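On seeing the two structures, the forecaster thought of a four-centre exchange in which two single bonds would be traded at once. The drawn reaction is `C=[CH:6]C.N[N:8](N)[CH:2]=O>>C=[C:6](C)[CH:2]=O.N[NH:8]N`. Read off the drawing, C6-H6 breaks and N8-C2 breaks, while C6-C2 forms and H6-N8 forms. C6 is the inner carbon of the alkene and carries the methyl group. C2 is the formyl carbon, and N8 is the nitrogen that carries two amino groups. As for names, partner A is `C=[CH:6]C`, which bears C6 and H6, and partner B is `N[N:8](N)[CH:2]=O`, which bears C2 and N8.

The forecaster reasoned that the four reacting atoms would have to close into a small ring. It pictured the migrating hydrogen as a bridge between carbon and nitrogen, and it pictured the formyl carbon as a bridge between nitrogen and the alkene carbon. The forecaster argued that an exchange of this kind should be costly, since the hydrogen would be forced into a bent arrangement shared among three centres. It reasoned that the substituents would give only limited help. The vinylic bond to hydrogen was expected to be expensive to give up. The bond from the formyl carbon to nitrogen was thought to be reinforced in the manner of an amide, which the forecaster judged would add to the cost. From these considerations the forecaster concluded that the barrier from the complex should be a high one.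

On the thermochemistry, the forecaster assumed that the conjugated enal and the new bond from nitrogen to hydrogen should roughly balance what is given up. From that balance the forecaster inferred that the transition state would be central. It expected the forming bond from hydrogen to nitrogen to be stretched beyond a normal bond, and it expected the breaking bond from nitrogen to carbon to be clearly extended.

The geometry comes before any energy. At the saddle point the reacting atoms C6, H6, N8 and C2 form a ring of four atoms. The hydrogen starts from a C6-H6 distance of 1.10 Å at the reactant end of the path, and the optimised saddle point shows a C6-H6 distance of 1.42 Å at the transition state. On the nitrogen side of the transfer, the same structure has an H6-N8 distance of 1.27 Å. The forecast of 1.38 Å for H6-N8 was 0.11 Å too long, which counts as a hit. For reference, the finished bond appears as an H6-N8 distance of 1.02 Å at the product end of the path.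

The link between the formyl carbon and nitrogen begins with an N8-C2 distance of 1.37 Å at the reactant end of the path. In the ring the calculation finds an N8-C2 distance of 1.62 Å at the transition state. On this length, the forecast of 1.85 Å for N8-C2 was 0.23 Å too long. The fourth side of the ring stands at a C6-C2 distance of 1.97 Å, on its way to a C6-C2 distance of 1.49 Å at the product end of the path.

Lengths alone leave open how far each bond has changed, and bond orders address that question; the bond orders are of Wiberg's kind, in the IAO basis, at B3LYP-D3(BJ)/def2-SVP. For the two forming bonds, the bond order of C6-C2 at the transition state, 0.45, and that of H6-N8, 0.44, are about the same. For the two breaking bonds, the bond order of N8-C2 at the transition state, 0.73, is larger than that of C6-H6, 0.34. Expressed as progress, C6-H6 has made 64% of its change in bond order at the transition state, whereas N8-C2 has made 42% of its change in bond order. Along the path the bonds change in one stage. On average the four forming and breaking bonds stand at 49% of their change in bond order at the transition state. Regarding the place of the saddle point, the blind forecast that the transition state would be central holds: the saddle point is central.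

The energies need a convention: what follows is electronic energy at ωB97M-V/def2-TZVP on geometries from B3LYP-D3(BJ)/def2-SVP in the gas phase wherever nothing else is named, with each barrier counted from the complex of the two partners. A decomposition into the cost of deforming each partner and their mutual interaction is available from the separated molecules: the 32.8 kcal/mol of electronic energy to distort partner A, the 28.5 kcal/mol of electronic energy to distort partner B and the electronic interaction energy of 3.5 kcal/mol between them add up to the barrier of 64.8 kcal/mol in electronic energy above the separated molecules at B3LYP-D3(BJ)/def2-SVP in the gas phase. Between the two ends of the path, the computed profile has a reaction energy in electronic energy between the minima at the two ends of the path at ωB97M-V/def2-TZVP//B3LYP-D3(BJ)/def2-SVP in the gas phase that comes to 11.6 kcal/mol. At this level, the reaction between these minima is more uphill than the rough balance that the forecaster assumed. The climb from the complex to the four-membered ring comes out as a 73.7 kcal/mol barrier in electronic energy above the complex of the two partners at ωB97M-V/def2-TZVP//B3LYP-D3(BJ)/def2-SVP in the gas phase. The blind forecast of 58.0 kcal/mol for the barrier in electronic energy above the complex of the two partners at ωB97M-V/def2-TZVP//B3LYP-D3(BJ)/def2-SVP in the gas phase was 15.7 kcal/mol too low.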